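Which bonds have to be made and broken in `C[C:2]1(C)[CH:9]=[CH:4][C:8](c2ccc(C#N)cc2)=[CH:5][S:1]1>>C[C:2](C)=[CH:9]/[CH:4]=[C:8](/c1ccc(C#N)cc1)[CH:5]=[S:1]`, named by their atoms, and what sits on those atoms?

The step drawn here, read from left to right, is a six-electron ring opening of a 2H-thiopyran, in which the bond from sulfur to the saturated ring carbon breaks, to an open-chain thiocarbonyl compound with a cis middle double bond.

S1-C2 has to break, and three double bonds have to be made between atoms that are already neighbours. The reactant is a ring of six atoms, one sulfur and five carbons. Read round it, S1 is bonded to C2 and C5, C2 to C9, C9 to C4 by a double bond, C4 to C8, and C8 to C5 by a double bond. C2 carries two methyl groups and bears no hydrogen. C8 carries a para-cyanophenyl group, and C9, C4 and C5 each carry one hydrogen. The product is an open chain in which the former ring atoms run in the order C2, C9, C4, C8, C5, S1. S1 is now a chain end, bonded to C5 alone. S1-C5 rises to a double bond, and this is the thiocarbonyl group of the product. C2-C9 rises to a double bond, which places the two methyl groups on a doubly bonded carbon. C4-C8 rises to a double bond, and this is the cis middle double bond, with the para-cyanophenyl group on C8. C9-C4 drops to a single bond, and C8-C5 drops to a single bond.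

A reaction energy is the difference between the reactant and the product, each at its lowest located minimum; the geometries come from B3LYP-D3(BJ)/def2-SVP and stay the same at both levels; all energies are electronic energies in the gas phase. At M06-2X/def2-TZVP this step's reaction energy is 18.0 kcal/mol; at ωB97M-V/def2-TZVP it is 19.5 kcal/mol; the shift is +1.5 kcal/mol. Among the 290 steps counted for this class, the shift has its median at +1.4 kcal/mol; +0.8 kcal/mol to +1.7 kcal/mol holds eight of ten; among those counted, this step lies inside that span. As to a further step of the class, add 1.4 kcal/mol to its reaction energy at M06-2X/def2-TZVP to estimate the one at ωB97M-V/def2-TZVP, with a margin of 0.6 kcal/mol, that span's farthest reach from its median; such a margin covers the move from one level to the other and says nothing of the error left at the second. For this step the rule yields 18.0 kcal/mol plus 1.4 kcal/mol, that is 19.4 kcal/mol; the calculation at ωB97M-V/def2-TZVP has 19.5 kcal/mol, 0.1 kcal/mol away, inside the margin.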